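Start with the reactant, `C[Si:9](C)(C)[C:3](CC#N)(CC#N)[C:5]#[N:2]`. C3 carries four groups: a trimethylsilyl group through Si9, two cyanomethyl arms, and a cyano group made up of C5 and N2. Si9 therefore sits on the carbon next to C5, and N2 stands at the outer end of the cyano group, two bonds from C3.

What changes between the two sides? The step as drawn is `C[Si:9](C)(C)[C:3](CC#N)(CC#N)[C:5]#[N:2]>>C[Si:9](C)(C)[N:2]=[C:5]=[C:3](CC#N)CC#N`. As drawn, from left to right, this step is a 1,3 shift of silicon from carbon to nitrogen in alpha-silyl nitriles. Reading one side against the other, Si9-N2 forms and Si9-C3 breaks. C3-C5 rises to a double bond, and C5-N2, drawn triple in the reactant, is drawn double in the product. The two cyanomethyl arms stay on C3, and the three methyl groups stay on Si9.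

How high is the barrier, and where does the product lie against the reactant? The saddle point and the minima on both sides were optimised at B3LYP-D3(BJ)/def2-SVP in gas phase. Energies are given in electronic energy at B3LYP-D3(BJ)/def2-SVP in the gas phase and a barrier is counted from the reactant at its lowest located minimum, unless something else is named. In the calculation the step has a barrier of 47.7 kcal/mol in electronic energy above the reactant at its lowest located minimum at B3LYP-D3(BJ)/def2-SVP in the gas phase. The computed step also carries a reaction energy that comes to 2.0 kcal/mol in electronic energy between the reactant and the product, each at its lowest located minimum at B3LYP-D3(BJ)/def2-SVP in the gas phase.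

How far does the number differ at other levels? Each of them is a single point on the geometries of that optimisation. Take PBE0-D3(BJ)/def2-SVP next. Here the step has a barrier of 46.9 kcal/mol in electronic energy above the reactant at its lowest located minimum at PBE0-D3(BJ)/def2-SVP//B3LYP-D3(BJ)/def2-SVP in the gas phase. The two ends of the step are linked by a reaction energy that comes to 2.1 kcal/mol in electronic energy between the reactant and the product, each at its lowest located minimum at PBE0-D3(BJ)/def2-SVP//B3LYP-D3(BJ)/def2-SVP in the gas phase. From B3LYP-D3(BJ)/def2-SVP to PBE0-D3(BJ)/def2-SVP//B3LYP-D3(BJ)/def2-SVP the barrier, counted from the reactant at its lowest located minimum, moves by 0.8 kcal/mol: the two values count as about the same; both barriers are in electronic energy in the gas phase.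

What of a level with a separate treatment of long-range exchange in its name, ωB97X-D/def2-SVP? The saddle point now stands at a barrier of 50.7 kcal/mol in electronic energy above the reactant at its lowest located minimum at ωB97X-D/def2-SVP//B3LYP-D3(BJ)/def2-SVP in the gas phase. For the two ends, the calculation finds a reaction energy that comes to 4.2 kcal/mol in electronic energy between the reactant and the product, each at its lowest located minimum at ωB97X-D/def2-SVP//B3LYP-D3(BJ)/def2-SVP in the gas phase. From B3LYP-D3(BJ)/def2-SVP to ωB97X-D/def2-SVP//B3LYP-D3(BJ)/def2-SVP the barrier, counted from the reactant at its lowest located minimum, rises by 3.0 kcal/mol; both barriers are in electronic energy in the gas phase.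

The remaining level, M06-2X/6-311+G(d,p), carries a different basis set from the other three. With it the step has a barrier of 49.3 kcal/mol in electronic energy above the reactant at its lowest located minimum at M06-2X/6-311+G(d,p)//B3LYP-D3(BJ)/def2-SVP in the gas phase. The two ends are linked by a reaction energy that comes to 6.7 kcal/mol in electronic energy between the reactant and the product, each at its lowest located minimum at M06-2X/6-311+G(d,p)//B3LYP-D3(BJ)/def2-SVP in the gas phase. From B3LYP-D3(BJ)/def2-SVP to M06-2X/6-311+G(d,p)//B3LYP-D3(BJ)/def2-SVP the barrier, counted from the reactant at its lowest located minimum, rises by 1.6 kcal/mol; both barriers are in electronic energy in the gas phase.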